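`C1C[N+:8]([O-:1])=[CH:2]C1.C/[CH:3]=[N:5]/C`

What does this nitrone make of this imine, atom by atom, and what numbers go with the step?

The bonds change in a ring of five atoms, O1, N8, C2, C3 and N5, and the reaction as drawn brings these atoms into one molecule: `C1C[N+:8]([O-:1])=[CH:2]C1.C/[CH:3]=[N:5]/C>>C[C@H:3]1[C@@H:2]2CCC[N:8]2[O:1][N:5]1C`. As drawn, from left to right, this step is a 1,3-dipolar cycloaddition of a nitrone to an imine. This way round is one of two ways in which these two partners could add; calculation alone does not settle which way such partners take in an experiment.

Start with the left side. The nitrone is cyclic: a double bond joins N8 to C2 inside a five-membered ring, and three methylene groups complete that ring. N8 carries a formal positive charge, and O1, which stands outside the ring, carries a formal negative charge. C2 bears one hydrogen. The imine is an open chain with a double bond between C3 and N5. C3 bears a methyl group and one hydrogen, and N5 bears a methyl group.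

The right side is one molecule with two five-membered rings that share the bond between C2 and N8. Two bonds are new: C2-C3 forms, and O1-N5 forms and closes the second ring. C2-N8 drops to a single bond, and C3-N5 drops to a single bond, so both double bonds of the left side are gone. Neither O1 nor N8 carries a formal charge on the right. C2 and C3 are stereocentres there, each drawn with a defined configuration.

The geometries, the harmonic frequencies and the energies all come from one level, B3LYP-D3(BJ)/def2-SVP in the gas phase; the two reaction energies told here are taken between the separate, relaxed molecules of the two sides, as the product side's energy less the reactant side's; throughout this class two molecules become one; free energies are for ideal gases at 298.15 K, each species at 1 atm. This step's reaction energy is 6.1 kcal/mol in electronic energy and 23.9 kcal/mol in free energy: a correction of +17.8 kcal/mol. The entropy term alone comes to +15.1 kcal/mol: the product is one molecule where two moved and turned freely, and that motion is now vibration; zero-point energy and thermal enthalpy make up the other +2.7 kcal/mol of the correction. Across all classes, over 22,021 computed steps in which two molecules become one (none larger than 28 non-hydrogen atoms), the corrections have their median at +18.1 kcal/mol; +16.1 kcal/mol to +19.7 kcal/mol holds four in five; for a step whose class is not counted, that gives: electronic reaction energy plus 18.1 kcal/mol, margin 2.0 kcal/mol. The margin is too narrow for some kinds of joining, though, whose correction is only about 15 kcal/mol. Within the class, over 73 counted steps, the correction has its median at +17.6 kcal/mol; +17.0 kcal/mol to +18.6 kcal/mol holds four of five; this step lies inside that range. To estimate the reaction energy in free energy of a further step of this class, add 17.6 kcal/mol to its electronic reaction energy and allow 1.0 kcal/mol (how far that range reaches from its median); a margin here is on the correction alone, not on the reaction energy's own accuracy. The coarser rule, worked on this step, gives 24.2 kcal/mol where the calculation has 23.9 kcal/mol: 0.3 kcal/mol apart, inside the coarser rule's margin of 2.0 kcal/mol. Worked with the class's median, 6.1 kcal/mol plus 17.6 kcal/mol comes to 23.7 kcal/mol, 0.2 kcal/mol from the computed 23.9 kcal/mol, inside the class's margin of 1.0 kcal/mol; here the class's rule comes nearer.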